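`CN(C)C(=O)[C@@:9]1(C)[CH2:7][C:1](=O)[N:8]1C`

Let's start with the bonds. Two have to break in this step, C7-C1 and C9-N8, and no pair of atoms that stood apart gets joined. Here is the reaction as drawn, and I want you to read it with me: `CN(C)C(=O)[C@@:9]1(C)[CH2:7][C:1](=O)[N:8]1C>>CN(C)C(=O)[C:9](C)=[CH2:7].C[N:8]=[C:1]=O`.

On the left you have `CN(C)C(=O)[C@@:9]1(C)[CH2:7][C:1](=O)[N:8]1C`. This molecule holds a four-membered ring. Walk round that ring and you pass C9, C7, C1 and N8, and then you are back at C9. What sits on these atoms? C9 carries a methyl group and the dimethylamide group, C7 is a methylene, C1 is a carbonyl carbon, and N8 carries a methyl group.

Now take your pencil and erase C7-C1 and C9-N8. The ring is gone and two molecules remain. One holds C9 and C7, and you see it on the right as `[CH2:7]=[C:9](C)C(=O)N(C)C`. The other holds N8 and C1, and you see it as `C[N:8]=[C:1]=O`. In the drawing, C7-C9 rises to a double bond and N8-C1 rises to a double bond. The dimethylamide group and the methyl groups on C9 and N8 come through untouched. The step drawn here, read from left to right, is a [2+2] cycloreversion of a beta-lactam to an alkene and an isocyanate.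

You have two bonds to watch, so let us walk the path from the reactant end to the product end. What follows is electronic energy at B3LYP-D3(BJ)/def2-SVP in the gas phase, with each barrier counted from the minimum at the reactant end of the path, wherever nothing else is named. The bond orders are of Wiberg's kind, in the IAO basis and the charges are IAO charges. The path has a single stage.

Watch N8 and C9 in the ring: 26% into the stretch of the path in which the bonds change, the electronic energy at B3LYP-D3(BJ)/def2-SVP in the gas phase stands at 44.5 kcal/mol above the minimum at the reactant end of the path; C7-C1 is 1.54 Å long (bond order 0.89), C9-N8 is 2.08 Å long (0.56).

Where does the transition state lie? The transition state comes at 57% of the stretch of the path in which the bonds change. How far up is that pass? The calculation gives a 50.0 kcal/mol barrier above the minimum at the reactant end of the path, in electronic energy at B3LYP-D3(BJ)/def2-SVP in the gas phase, and beside it stands a 53.8 kcal/mol barrier above the minimum at the reactant end of the path, in electronic energy at ωB97M-V/def2-TZVP//B3LYP-D3(BJ)/def2-SVP in the gas phase.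

Which bond has come further there, C9-N8 or C7-C1? At the transition state, C7-C1 is less advanced than C9-N8. And is that transition state early, central or late? Early or late is judged here by the bond orders: on average the two breaking bonds have come 51% of their way at the transition state (early under 40%, late over 60%), which makes it central; the place on the way, in per cent of the stretch, is a second measure.

Do C9-N8 and C7-C1 change together or one after the other? Along the path C9-N8 changes before C7-C1. In numbers, C9-N8 is half changed at 33% of the stretch of the path in which the bonds change, and C7-C1 is half changed at 73% of that stretch.

Go on to C7 and C1: 74% into the stretch of the path in which the bonds change, the electronic energy at B3LYP-D3(BJ)/def2-SVP in the gas phase stands at 47.9 kcal/mol above the minimum at the reactant end of the path; C7-C1 is 1.87 Å long (bond order 0.44), C9-N8 is 2.63 Å long (0.05). The point at 74% of that stretch is not the path's end: its energy stands 36.4 kcal/mol above the minimum at the product end of the path. The step comes out with an 11.5 kcal/mol reaction energy between the minima at the two ends of the path, in electronic energy at B3LYP-D3(BJ)/def2-SVP in the gas phase.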